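`CC/[CH:5]=[N+:8](/C)[CH2-:9].CO[C:7](C)=[CH2:3]`

The ring of atoms in which the bonds change has five members at the saddle point, C5, N8, C9, C3 and C7, in the step `CC/[CH:5]=[N+:8](/C)[CH2-:9].CO[C:7](C)=[CH2:3]>>CC[C@H:5]1[N:8](C)[CH2:9][CH2:3][C@@:7]1(C)OC`. The step drawn here, read from left to right, is a 1,3-dipolar cycloaddition of an azomethine ylide to an alkene. The ylide `[CH2-:9]/[N+:8](C)=[CH:5]\CC` carries its formal positive charge on N8, which bears a methyl group and is double-bonded to C5. C5 bears an ethyl group and one hydrogen, and C9 is a methylene end with the formal negative charge. The alkene `[CH2:3]=[C:7](C)OC` has a methylene end at C3, and its other alkene carbon, C7, bears a methoxy group and a methyl group. C5-C7 is a new bond, and C9-C3 is the second new bond. C5-N8 drops to a single bond, and C7-C3 drops to a single bond. The transition state is endo, with the methyl group on C7 as the reference group. The product `CC[C@H:5]1[N:8](C)[CH2:9][CH2:3][C@@:7]1(C)OC` contains a new saturated ring of five atoms with a neutral nitrogen, and both formal charges are gone. C5 is now a stereocentre with its ethyl group and one hydrogen, and C7 is a stereocentre with its methoxy and methyl groups. The class here is one where two molecules meet at the saddle point; the barriers stand above the separated molecules, and B3LYP-D3(BJ)/def2-SVP, gas phase, supplied energies, geometries and harmonic frequencies. Vibrations keep half a quantum each even at absolute zero: the zero-point energy; its change on the way to the saddle point goes into the barrier. A correction of +2.0 kcal/mol leads from this step's barrier of 5.4 kcal/mol in electronic energy to 7.4 kcal/mol with zero-point energy. 170 of this class's steps give a median correction of +1.5 kcal/mol; their middle four fifths span +1.1 kcal/mol to +1.9 kcal/mol; the step told here lies over that range. An estimate for a further step of the class: its electronic barrier and 1.5 kcal/mol on top, give or take 0.4 kcal/mol; at least four counted steps in five bear that out. 5.4 kcal/mol plus 1.5 kcal/mol makes 6.9 kcal/mol; computed: 7.4 kcal/mol; the gap, 0.5 kcal/mol, lies outside the margin.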